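`COC(=O)[C:1]1=[CH:3][CH:9]=[CH:2][CH2:4][S:8]1>>COC(=O)[C:1](/[CH:3]=[CH:9]\[CH:2]=[CH2:4])=[S:8]`

`CC[C:1]1=[CH:3][CH:9]=[CH:2][CH2:4][S:8]1>>CC[C:1](/[CH:3]=[CH:9]\[CH:2]=[CH2:4])=[S:8]`

Taken from left to right as drawn, the one reaction is a six-electron ring opening of a 2H-thiopyran, in which the bond from sulfur to the saturated ring carbon breaks, to an open-chain thiocarbonyl compound with a cis middle double bond and so is the other.

The single change from one structure to the other is the group on C1: a methoxycarbonyl group in the methoxycarbonyl member, an ethyl group in the ethyl member. The ring, the chain and the bond changes go for both members. Left-hand side: a closed ring of six atoms, five carbons and one sulfur. Going round it: S8, C1, C3, C9, C2, C4, and back to S8, with C4 as the methylene carbon. Right-hand side: an open chain with a methylene end at C4 and a carbon-sulfur double bond at C1. Bond changes as drawn: S8-C4 breaks. S8-C1 rises to a double bond. C4-C2 rises to a double bond. C9-C3 rises to a double bond. C2-C9 drops to a single bond. C3-C1 drops to a single bond. The changed group sits directly on C1, on both sides, so it is on an atom whose bonds change. On the left-hand side, S8 alone lies between C1 and C4. On the right-hand side, C3, C9 and C2 lie between them, and S8 is bonded to C1 alone.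

The reaction energies compared are electronic ones, from the single level B3LYP-D3(BJ)/def2-SVP; the same structures, those optimised in the gas phase, are used in both media; lower means further towards the negative; at 1.0 kcal/mol or less apart, two reaction energies are too close to call; right-hand side less left-hand side, taken between the reactant and the product, each at its lowest located minimum: that is either member's reaction energy.

In the gas phase, 19.2 kcal/mol is computed as the reaction energy of the methoxycarbonyl member, 14.9 kcal/mol as that of the ethyl member: the ethyl member is lower in reaction energy by 4.3 kcal/mol.

The methoxycarbonyl member has a reaction energy of 19.3 kcal/mol in a conductor-like polarizable continuum model of acetonitrile, the ethyl member one of 14.0 kcal/mol: the ethyl member is lower in reaction energy by 5.3 kcal/mol.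

The ethyl member's reaction energy less the methoxycarbonyl member's equals the energy of an exchange on paper, in which the ethyl member's reaction runs forwards and the methoxycarbonyl member's backwards.

On going from the gas phase to the conductor-like model of acetonitrile the reaction energy of the methoxycarbonyl member shifts by +0.1 kcal/mol, the one of the ethyl member by -0.9 kcal/mol: the difference goes from -4.3 kcal/mol to -5.3 kcal/mol, a change of 1.0 kcal/mol.

In this class, where 222 pairs of 205 reactions are counted, signs aside, the median is 1.5 kcal/mol for a reaction energy's shift and 0.6 kcal/mol for a difference's change, and 1.3 kcal/mol bounds the change in eight pairs out of ten; of 181 pairs with a lower member in the gas phase, that member is still the lower in the conductor-like model of acetonitrile in 173, the other one in none, and the call is too close in 8; that count includes this pair.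

For a pair of the class that was not counted, take the difference in the conductor-like model of acetonitrile to be its value in the gas phase: within 1.3 kcal/mol of that value eight times out of ten; in 173 of the 181 ranked pairs the lower member stays the same; the 0.6 kcal/mol of a difference compares with 1.5 kcal/mol for a reaction energy on its own: at least double; whether the continuum model is right in itself, these counts do not say.

In this pair the difference changes by 1.0 kcal/mol, within the rule's 1.3 kcal/mol; the ethyl member stays the lower member, in the gas phase and in the conductor-like model of acetonitrile.

How often such an estimate holds was counted on some computed cases of the class; for further cases it may hold less often.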